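Two bonds have to be made in `COC(=O)[C:3]#[N+:5][N-:2]C.CC(=O)OCC[C:1]#[CH:4]>>COC(=O)[c:3]1[n:5][n:2](C)[c:1](CCOC(C)=O)[cH:4]1`: C3-C4 and N2-C1. Nothing has to be broken. I look at the ends of those bonds. C3 carries the ester group and is triply bonded to N5, and N5 is joined to N2. N2 carries a methyl group and the formal negative charge, and N5 the formal positive one. On the other side, C1 and C4 are the two carbons of the triple bond. C4 keeps its hydrogen, and C1 carries the chain that ends in the acetate group. So C3 meets C4 and N2 meets C1. In the product C3, N5, N2, C1 and C4 stand in a five-membered ring. As drawn, from left to right, this step is a 1,3-dipolar cycloaddition of a nitrile imine to an alkyne.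

Now the saddle point. There the reacting atoms form a ring of five atoms. I take it, and the minima on both sides, as optimised at B3LYP-D3(BJ)/def2-SVP in the gas phase. The other two levels, B3LYP/def2-SVP and PBE0-D3(BJ)/def2-TZVP, are single points on those structures. Three questions are open. How high is this barrier? How far does the number differ from one level to the next? Where does the complex of the two partners enter? What follows is electronic energy at B3LYP-D3(BJ)/def2-SVP in the gas phase, with each barrier counted from the separated molecules, wherever nothing else is named.

I begin with the shifts, and I take the level that keeps the basis set. In the calculation, from B3LYP-D3(BJ)/def2-SVP to B3LYP/def2-SVP//B3LYP-D3(BJ)/def2-SVP the barrier, counted from the separated molecules, rises by 8.7 kcal/mol; both barriers are in electronic energy in the gas phase. Now the level that changes the basis set as well. Here from B3LYP-D3(BJ)/def2-SVP to PBE0-D3(BJ)/def2-TZVP//B3LYP-D3(BJ)/def2-SVP the barrier, counted from the separated molecules, rises by 4.3 kcal/mol; both barriers are in electronic energy in the gas phase. I commit to those two shifts and turn to the barriers themselves, in the same order of levels, with the geometry's own level at the head. Keeping the structures of the saddle point and of the minima on both sides as B3LYP-D3(BJ)/def2-SVP gave them, the barrier in electronic energy above the separated molecules in the gas phase is 0.6 kcal/mol at B3LYP-D3(BJ)/def2-SVP, 9.3 kcal/mol at B3LYP/def2-SVP and 4.9 kcal/mol at PBE0-D3(BJ)/def2-TZVP.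

Now the other end of the step: the product against the two starting molecules. I keep the same order. The calculation finds a reaction energy of -116.0 kcal/mol at B3LYP-D3(BJ)/def2-SVP in the gas phase, in electronic energy, between the separate, relaxed molecules of the two sides. Then comes a reaction energy of -108.1 kcal/mol at B3LYP/def2-SVP//B3LYP-D3(BJ)/def2-SVP in the gas phase, in electronic energy, between the separate, relaxed molecules of the two sides. The list closes with a reaction energy of -118.7 kcal/mol at PBE0-D3(BJ)/def2-TZVP//B3LYP-D3(BJ)/def2-SVP in the gas phase, in electronic energy, between the separate, relaxed molecules of the two sides.

One question is left, and it concerns the zero. The two partners also form a complex on the way in. How high is the saddle point when I stand in that complex? The step has a barrier of 10.0 kcal/mol at B3LYP-D3(BJ)/def2-SVP in the gas phase, in electronic energy, above the complex of the two partners. And how far apart are the two zeros? Counted from the complex of the two partners the barrier in electronic energy at B3LYP-D3(BJ)/def2-SVP in the gas phase is 9.4 kcal/mol higher than counted from the separated molecules. The depth of the complex is no sharp number here: in a double-zeta basis close partners borrow each other's basis functions, and that lowers both the complex and the transition state by a few kcal/mol against the separated molecules.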